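Notes on a ring closure, for later. Start with the drawn groups. In `CC/[CH:1]=[N+:4](/C)[O-:8]` the carbon C1 carries an ethyl group and N4 carries a methyl group, with the formal plus charge on N4 and the formal minus charge on O8. In `C/[CH:5]=[CH:2]/CC#N` the double bond joins C5, which carries a methyl group, to C2, which carries a cyanomethyl group, and the two groups stand trans as drawn. The reacting ends are C1 and O8 on one molecule and C2 and C5 on the other.

One of the four reactions as drawn: `CC/[CH:1]=[N+:4](/C)[O-:8].C/[CH:5]=[CH:2]/CC#N>>CC[C@@H:1]1[N:4](C)[O:8][C@@H:5](C)[C@@H:2]1CC#N`. Each path makes two new bonds and closes a ring of five atoms, and the C1-N4 bond and the C2-C5 bond each drop to a single bond.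

The fork comes in two layers. The paths named at oxygen have the methyl-bearing carbon bonded to O8, and they form C1-C2 and O8-C5. The paths named at carbon have the methyl-bearing carbon bonded to C1, and they form C1-C5 and O8-C2. Each pairing then splits by shape into endo and exo, with the methyl group as the reference, and the bonds stay the same. The endo and exo paths at oxygen give `CC[C@H]1[C@@H](CC#N)[C@H](C)ON1C` and `CC[C@@H]1[C@@H](CC#N)[C@H](C)ON1C`; the exo and endo paths at carbon give `CC[C@H]1[C@@H](C)[C@H](CC#N)ON1C` and `CC[C@@H]1[C@@H](C)[C@H](CC#N)ON1C`.

The forecaster judged that the alkene would be close to unactivated. It reasoned that the cyano group would drain C2 slightly and that the methyl group would enrich C5 slightly. The forecaster expected that O8 would pair with C2 and C1 with C5. It reasoned that this pairing would also keep the cyanomethyl group away from the ethyl group on C1. The forecaster expected that both at carbon paths would have barriers below their at oxygen partners. It reasoned that an endo approach would push an alkene group toward the methyl group on nitrogen, with no conjugating group to repay the contact. The forecaster expected that exo would lie below endo for each pairing. It reasoned that the endo penalty should be worse with the cyanomethyl group beside the ethyl group. The forecaster expected that the endo methyl-bearing carbon at oxygen path would have the top barrier of the four.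

Now the barriers. Energies are given in electronic energy at ωB97M-V/def2-TZVP//B3LYP-D3(BJ)/def2-SVP in the gas phase and a barrier is counted from the separated molecules, unless something else is named. The blind forecast that the barriers would rise in the order the exo methyl-bearing carbon at carbon path, the exo methyl-bearing carbon at oxygen path, the endo methyl-bearing carbon at carbon path and the endo methyl-bearing carbon at oxygen path does not hold: in rising order of the barrier in electronic energy above the separated molecules at ωB97M-V/def2-TZVP//B3LYP-D3(BJ)/def2-SVP in the gas phase: the exo methyl-bearing carbon at oxygen path, 13.6 kcal/mol; the endo methyl-bearing carbon at carbon path, 15.4 kcal/mol; the endo methyl-bearing carbon at oxygen path, 16.9 kcal/mol, and the exo methyl-bearing carbon at carbon path, 17.5 kcal/mol, about the same.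

On to the saddle points, route by route. Bond orders are Wiberg bond orders in the IAO basis, at B3LYP-D3(BJ)/def2-SVP. Start with the endo route at oxygen, whose structure has C1-C2 at 2.22 Å and O8-C5 at 2.09 Å at the transition state of the endo methyl-bearing carbon at oxygen path. Here at the transition state of the endo methyl-bearing carbon at oxygen path, C1-C2 and O8-C5 are about equally far along, with a synchronicity of 0.98 at the transition state of the endo methyl-bearing carbon at oxygen path. The two forming bonds have made 39% of their change in bond order on average at the transition state of the endo methyl-bearing carbon at oxygen path, and the transition state of the endo methyl-bearing carbon at oxygen path is early.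

The exo route at oxygen has C1-C2 at 2.17 Å and O8-C5 at 2.08 Å at the transition state of the exo methyl-bearing carbon at oxygen path and a synchronicity of 0.96 at the transition state of the exo methyl-bearing carbon at oxygen path. The two forming bonds have made 40% of their change in bond order on average at the transition state of the exo methyl-bearing carbon at oxygen path, and the transition state of the exo methyl-bearing carbon at oxygen path is central.

At carbon the new bonds differ, and the exo route has C1-C5 at 2.17 Å and O8-C2 at 2.11 Å at the transition state of the exo methyl-bearing carbon at carbon path and a synchronicity of 0.93 at the transition state of the exo methyl-bearing carbon at carbon path. The two forming bonds have made 40% of their change in bond order on average at the transition state of the exo methyl-bearing carbon at carbon path, and the transition state of the exo methyl-bearing carbon at carbon path is early. The endo route at carbon comes with C1-C5 at 2.16 Å and O8-C2 at 2.13 Å at the transition state of the endo methyl-bearing carbon at carbon path and a synchronicity of 0.92 at the transition state of the endo methyl-bearing carbon at carbon path. The two forming bonds have made 39% of their change in bond order on average at the transition state of the endo methyl-bearing carbon at carbon path, and the transition state of the endo methyl-bearing carbon at carbon path is early.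

Now the verdict across the fork. The exo methyl-bearing carbon at oxygen path is favoured over the endo methyl-bearing carbon at carbon path, of the paths computed: the barrier in electronic energy above the separated molecules at ωB97M-V/def2-TZVP//B3LYP-D3(BJ)/def2-SVP in the gas phase of the exo methyl-bearing carbon at oxygen path lies 1.8 kcal/mol below that of the endo methyl-bearing carbon at carbon path. Two further gaps belong beside it. The barrier in electronic energy above the separated molecules at ωB97M-V/def2-TZVP//B3LYP-D3(BJ)/def2-SVP in the gas phase of the exo methyl-bearing carbon at oxygen path lies 3.3 kcal/mol below that of the endo methyl-bearing carbon at oxygen path. The barrier in electronic energy above the separated molecules at ωB97M-V/def2-TZVP//B3LYP-D3(BJ)/def2-SVP in the gas phase of the exo methyl-bearing carbon at oxygen path lies 3.9 kcal/mol below that of the exo methyl-bearing carbon at carbon path. Across the four routes the spread is a range of 3.9 kcal/mol between the lowest and the highest value of the barrier in electronic energy above the separated molecules at ωB97M-V/def2-TZVP//B3LYP-D3(BJ)/def2-SVP in the gas phase in the series.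

Past the saddle points come the rings. One route ends with a reaction energy of -34.0 kcal/mol in electronic energy between the separate, relaxed molecules of the two sides at ωB97M-V/def2-TZVP//B3LYP-D3(BJ)/def2-SVP in the gas phase on the endo methyl-bearing carbon at oxygen path. Its exo partner ends with a reaction energy of -33.9 kcal/mol in electronic energy between the separate, relaxed molecules of the two sides at ωB97M-V/def2-TZVP//B3LYP-D3(BJ)/def2-SVP in the gas phase on the exo methyl-bearing carbon at oxygen path. At carbon there is a reaction energy of -32.5 kcal/mol in electronic energy between the separate, relaxed molecules of the two sides at ωB97M-V/def2-TZVP//B3LYP-D3(BJ)/def2-SVP in the gas phase on the exo methyl-bearing carbon at carbon path. The last route has a reaction energy of -33.4 kcal/mol in electronic energy between the separate, relaxed molecules of the two sides at ωB97M-V/def2-TZVP//B3LYP-D3(BJ)/def2-SVP in the gas phase on the endo methyl-bearing carbon at carbon path.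

The pair from the verdict comes back once more for comparison. One route comes to a barrier of 8.4 kcal/mol in electronic energy above the separated molecules at B3LYP-D3(BJ)/def2-SVP in the gas phase on the exo methyl-bearing carbon at oxygen path. Its rival comes to a barrier of 9.8 kcal/mol in electronic energy above the separated molecules at B3LYP-D3(BJ)/def2-SVP in the gas phase on the endo methyl-bearing carbon at carbon path.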